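`NC(=O)c1nn(-c2ccccc2)[c:1]([NH:8][C:5]([c:2]2c(Cl)cc(F)c(-c3ccccn3)[cH:3]2)=[O:7])[cH:6]1`

On N8 sits a pyrazole ring, attached through C1; the ring nitrogen beside C1 carries a phenyl group, and C6, the ring carbon on the other side of C1, carries only its hydrogen. On C5 sits a benzene ring, attached through C2. The ring carbon on one side of C2 holds a chlorine, and the one on the other side is C3, with its hydrogen. Past C3 the ring holds a pyridine, joined through the carbon next to its nitrogen, with a fluorine beside it. A primary amide hangs from the far end of the pyrazole. Here is the whole thing: `NC(=O)c1nn(-c2ccccc2)[c:1]([NH:8][C:5]([c:2]2c(Cl)cc(F)c(-c3ccccn3)[cH:3]2)=[O:7])[cH:6]1`

The step is a turn about the carbon-nitrogen bond in an N-aryl amide. My moving part is C5-N8, with O7 and C2 on the carbon end and H8 and C1 on the nitrogen end. A neural network potential named OrbMol v2 supplied the structures and energies.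

The drawing leaves plenty open. Which atom stands beside O7 at each end of the motion? Does C5-N8 stretch as the turn proceeds, and does C5-O7 respond? Does N8 stay flat at the transition state, or does it pucker? Do the rings stay put or ride along? What does the climb cost, and where does the end land against the start?

Start with the torsions. The side of O7 is held by H8 before the turn and by C1 after the turn. The torsion O7-C5-N8-H8 goes from about -5° through 67° at the saddle point to about 175°. The dihedral angle O7-C5-N8-C1 is about 180° before the turn, -61° at the transition state and about -5° after the turn.

Now the bonds and the nitrogen. C5-N8 moves from 1.37 Å through 1.46 Å at the saddle point to 1.37 Å. C5-O7 runs from 1.21 Å before the turn to 1.20 Å in the transition structure and to 1.21 Å after the turn. The total of the bond angles around N8 reads about 335° at the transition state, against 360° before the turn and 360° after the turn. At the saddle point both groups on N8 lean toward O7, one on each face of the carbonyl plane.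

On to the rings. A turn about C1-N8 comes with the motion: the tilt about C1-N8, counted from flat, is about 45° before the turn, about 70° at the saddle point and about 90° after the turn. The group joined through C5-C2 turns as well: at the saddle point the twist about C5-C2 (zero when flat) comes to about 20°; it is about 65° before the turn and about 50° after the turn.

Last come the energies. Energies are gas-phase electronic energy, measured from the starting form, except where stated. The turn takes a climb of 15.0 kcal/mol in electronic energy to the saddle point and carries a barrier of 15.3 kcal/mol in free energy (298 K, one atmosphere, low modes after Grimme). The barrier belongs to a single initial conformer. The end lies 1.0 kcal/mol above the start in electronic energy. In free energy at 298 K the end lies at 0.8 kcal/mol against the start. Just one of the two paths over the top was followed. From the end form, the return carries a barrier of 14.0 kcal/mol in electronic energy for the way back. OrbMol v2 approximates ωB97M-V/def2-TZVPD.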